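Which bonds change when this ylide meets the small ring, and what can I carry from this step to a further one?

Start with the groups as drawn: `C/[N+:5]([CH2-:1])=[CH:2]\C#N.C1[CH:8]=[CH:9]1>>C[N:5]1[CH2:1][C@H:9]2C[C@H:8]2[C@H:2]1C#N`. As drawn, from left to right, this step is a 1,3-dipolar cycloaddition of an azomethine ylide to an alkene. On the left, N5 carries a positive charge and a methyl group. It is bonded to C1, a methylene carbon with a negative charge, and double-bonded to C2, which bears one hydrogen and the cyano group. The partner is cyclopropene: C8 and C9 are joined by the double bond, each bears one hydrogen, and a methylene group bridges them. On the right stands one neutral bicyclic amine. Two bonds are new, C2-C8 and C1-C9. C8-C9 drops to a single bond. The nitrogen-carbon double bond of the ylide is drawn single on the product side, and neither N5 nor C1 carries a formal charge there. The product holds a five-membered ring with the nitrogen in it, fused to a three-membered carbon ring.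

Each reaction energy is taken between the separate, relaxed molecules of the two sides; the comparison is of electronic energies in the gas phase; only the level of the energy changes: the geometries are those of B3LYP-D3(BJ)/def2-SVP. This step's reaction energy reads -87.6 kcal/mol at M06-2X/def2-TZVP and -92.9 kcal/mol at ωB97M-V/def2-TZVP: the reaction energy shifts by -5.3 kcal/mol. Within the class, over 449 counted steps, shifts run from -5.3 kcal/mol to -3.6 kcal/mol in eight cases of ten, with a median of -4.5 kcal/mol; this step is among those counted and lies at the lower end of that span. On a further step of the class, the class's rule gives its reaction energy at ωB97M-V/def2-TZVP as the one at M06-2X/def2-TZVP less 4.5 kcal/mol, usually to within 0.9 kcal/mol (how far the span above reaches from its median); what the margin covers is the shift's spread among the counted steps, not the error of either level. On this step: -87.6 kcal/mol less 4.5 kcal/mol gives -92.1 kcal/mol; the calculation at ωB97M-V/def2-TZVP has -92.9 kcal/mol; the difference, 0.8 kcal/mol, is inside the margin.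

How often such an estimate holds was counted on some computed cases of the class; for further cases it may hold less often.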